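What could the forecaster see? It had the structures, the bonds that change, the level, the medium and the question. It had no number from the calculation. I begin from the same place.

`c1ccccc1-c1nc(Cc2cc3c(ccc(C[CH:2][S:6]CC)c3)o2)c(o1)C.C(#N)[CH:3]=[CH2:1]>>c1(-c2ccccc2)oc(C)c(n1)Cc1cc2cc(C[C@@H:2]([CH2:1][CH:3]C#N)[S:6]CC)ccc2o1`

What happens here is an addition of a carbon radical to an alkene that bears an acceptor group.

I read the drawing. C2 carries the ethylthio group and a methylene link to the fused ring system. C1 is the terminal carbon of the acrylonitrile, and C3 carries the cyano group. C2-C1 forms. C1-C3 turns into a single bond. In the product, the radical centre is C3, next to the cyano group.

Now the forecaster's reasoning. The forecaster reasoned that the sulfur lone pair would donate into the singly occupied orbital at C2. That should stabilise the radical somewhat and make it distinctly nucleophilic. The forecaster argued that the cyano group would lower the acceptor orbital of the alkene. It assumed that polar charge transfer from the radical to the alkene would help the transition state. The forecaster reasoned that conjugation with the cyano group would stabilise the new radical at C3, and that the transition state would be early. An early transition state should have a long forming C2-C1 bond. The stabilised radical should shorten that bond slightly.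

The barrier came next. The forecaster thought that polarity matching would keep the intrinsic barrier down. It reasoned that the large substrate could hold the acrylonitrile in a stacked or dipolar arrangement. It expected some of that binding to be lost at the saddle point, and that this would raise the barrier.

I leave the forecast there and turn to the calculation.

The source of the energies and structures is a neural network potential named OrbMol v2.

Gas-phase electronic energy is meant, measured from the two partners' complex.

I take the height of the step. The computation yields a barrier of 5.2 kcal/mol. The blind guess of 7.5 kcal/mol for the barrier lies 2.3 kcal/mol over the calculated value. The barrier starts from one conformer and arrangement of the partners, and a lower one is not ruled out.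

Then the energy of the whole step. This step carries a reaction energy of -23.0 kcal/mol, between the two end minima.

Now the geometry, one bond at a time. For the alkene bond, the optimised structures have a C1-C3 separation of 1.33 Å at the reactant end of the path, a C1-C3 distance of 1.36 Å at the transition state and a C1-C3 distance of 1.49 Å at the product end. On the sulfur side, the computed geometries carry an S6-C2 distance of 1.71 Å at the path's start, an S6-C2 distance of 1.72 Å in the transition structure and an S6-C2 distance of 1.83 Å at the product end.

That leaves the new bond. It comes out with a C2-C1 distance of 1.53 Å at the path's product end and a C2-C1 distance of 2.25 Å at the saddle. The forecast of 2.31 Å for C2-C1 is 0.06 Å longer than the calculated value. The potential aims to copy ωB97M-V with def2-TZVPD.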